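In `c1cc([C:5]([CH:1]=[C:6]=[O:10])=[O:2])ccn1.C[C:9](C(F)(F)F)=[O:4]>>C[C@:9]1(C(F)(F)F)[O:2][C:5](c2ccncc2)=[CH:1][C:6](=[O:10])[O:4]1` two bonds have to be made, O2-C9 and C6-O4; no bond is broken outright, and the remaining changes are changes of bond order. The left side holds two molecules and the right side holds one. As drawn, from left to right, this step is a [4+2] cycloaddition of an alpha-oxoketene with a carbonyl compound to a 1,3-dioxin-4-one.

The alpha-oxoketene `[O:10]=[C:6]=[CH:1][C:5](=[O:2])c1ccncc1` supplies a chain of four atoms: O2, C5, C1 and C6. O2 is a ketone oxygen, doubly bonded to C5. C5 carries a pyridine ring, joined through the ring carbon opposite the nitrogen, and C5 is singly bonded to C1. C1 bears one hydrogen. C6 is the central carbon of the ketene unit, doubly bonded to C1 and to O10, and it carries no hydrogen. The carbonyl compound `C[C:9](=[O:4])C(F)(F)F` supplies two atoms, C9 and O4, joined by a double bond. C9 carries a methyl group and a trifluoromethyl group.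

The two ends of the chain are O2 and C6. O2 bonds to the carbon of the partner, C9, and C6 bonds to the oxygen of the partner, O4. Each new bond therefore joins a carbon to an oxygen. Around the chain the drawn bonds shift as well: O2-C5 drops to a single bond, C5-C1 rises to a double bond, and C1-C6 drops to a single bond. In the partner, C9-O4 drops to a single bond. O10 stays on C6, drawn as a carbonyl oxygen on both sides of the arrow.

The product `C[C@@:9]1(C(F)(F)F)[O:4][C:6](=[O:10])[CH:1]=[C:5](c2ccncc2)[O:2]1` is a six-membered ring, and its atoms run O2, C5, C1, C6, O4, C9 and back to O2. C9 now bears O2, O4, the methyl group and the trifluoromethyl group, and it is drawn as a stereocentre with one configuration. C5 keeps its pyridine ring and C1 keeps its hydrogen. C6 bears O10 and O4, an ester group within the ring.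

A bond's progress is the share made of its change in Wiberg bond order from end to end of the path; the energies, electronic, in the gas phase, at B3LYP-D3(BJ)/def2-SVP, count from the complex of the two partners. The step has a barrier of 5.1 kcal/mol and a reaction energy of -23.8 kcal/mol. At the saddle point O2-C9 measures 2.05 Å (bond order 0.23) and C6-O4 measures 2.04 Å (bond order 0.23). The 91 steps of its class, computed alike, have a median of 24% for how far the two forming bonds have come at the saddle point, and eight of ten lie between 21% and 31%; here it is 24% on the mean: this step lies inside that span. Of these steps the half with a reaction energy of -23.1 kcal/mol or under has its saddle points at a median of 23%, the other half at 27%: in this class the bonds have come less far at the saddle points of the more downhill steps; this step is of the more downhill half. Its class beside two others computed alike, in the order of their median reaction energies; each gives that median and the median of how far the bonds have come at the saddle points: a 1,3-dipolar cycloaddition of a sulfine (a thiocarbonyl oxide) to an alkene, 449 steps: -32.0 kcal/mol, 37%; this step's class, 91 steps: -23.1 kcal/mol, 24%; a retro-hetero-Diels-Alder loss of carbon dioxide from a 3,6-dihydro-2-pyranone to a diene, 482 steps: -0.4 kcal/mol, 53%. Eight of ten or more of the steps of this step's class keep within 7 points of its median; allow for as much on a next step of the class; less far the more downhill that next step is. At the more reliable ωB97M-V/def2-TZVP the median reaction energy for the 1,3-dipolar cycloaddition of a sulfine to an alkene would be about -28 kcal/mol in place of -32.0 kcal/mol.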